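The bonds to be made and broken are named by the reaction `COC(OC)[CH2:9][CH2:8][N+:4](C)(C)[O-:6]>>COC(OC)[CH:9]=[CH2:8].C[N:4](C)[OH:6]`: H9-O6 forms, while H9-C9 and C8-N4 break. The step drawn here, read from left to right, is a Cope elimination. The reactant `COC([CH2:9][CH2:8][N+:4](C)(C)[O-:6])OC` is a single neutral molecule, an amine oxide with formal charges on two neighbouring atoms: N4 is positive and O6, its oxygen, is negative. Besides O6, N4 bears two methyl groups and the methylene carbon C8. C8 is linked to C9, a second methylene carbon, which carries H9 and one further hydrogen. The remaining substituent on C9 is an acetal carbon bearing two methoxy groups and one hydrogen. H9, C9, C8, N4 and O6 make up an unbranched chain in that order. The step gives two neutral molecules. In `[CH2:8]=[CH:9]C(OC)OC`, C9-C8 rises to a double bond, with C8 now a methylene end and C9 bearing one hydrogen and the acetal carbon. In `C[N:4](C)[OH:6]`, a hydroxylamine, N4 is neutral and bears the two methyl groups and O6, and O6 now bears the former H9. The geometries come from B3LYP-D3(BJ)/def2-SVP; the barriers, electronic energies in the gas phase, count from the reactant at its lowest located minimum. This step's barrier is 18.9 kcal/mol at B3LYP-D3(BJ)/def2-SVP and 21.7 kcal/mol at B3LYP-D3(BJ)/def2-TZVP: it moves by +2.8 kcal/mol. In its class, 58 steps computed alike, the same change comes to +2.9 kcal/mol in the median and to between +1.7 kcal/mol and +3.7 kcal/mol in eight of ten: this step lies inside that span. What carries over to a next step computed alike is the barrier at B3LYP-D3(BJ)/def2-SVP plus the class's median, with an allowance of 1.2 kcal/mol, as an estimate of the barrier at B3LYP-D3(BJ)/def2-TZVP: in the class itself that held for eight of ten or more of the steps. With nothing added this step's barriers at B3LYP-D3(BJ)/def2-SVP and at B3LYP-D3(BJ)/def2-TZVP lie 2.8 kcal/mol apart; once the median is added the distance is 0.1 kcal/mol (the sum: 21.8 kcal/mol): within the allowance. The 58 steps counted include this step.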